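Which bonds have to be made and which have to be broken in this reaction: `CC(=O)[C:1]1=[CH:6][C@H:8]([Si:9](C)(C)C)[CH:3]=[CH:2]1>>CC(=O)[C:1]1=[CH:2][C@@H:3]([Si:9](C)(C)C)[CH:8]=[CH:6]1`?

As drawn, from left to right, this step is a [1,5]-sigmatropic shift of a silyl group around a cyclopentadiene ring.

Start with the silicon. In the reactant Si9 is bonded to C8, and in the product it is bonded to C3, so Si9-C8 breaks and Si9-C3 forms. That is one bond lost and one bond made, and the same silicon stands in both.

What else has to change? Walk round the ring with me. You are looking at a five-membered carbon ring, and its atoms run C1, C6, C8, C3, C2 and back to C1. In the reactant the double bonds lie at C1-C6 and C3-C2. In the product they lie at C2-C1 and C8-C6. So C1-C6 drops to a single bond, and C3-C2 drops to a single bond. C8-C6 rises to a double bond, and C2-C1 rises to a double bond. Count them: four ring bonds change as drawn. The fifth ring bond, the one between the two carbons that trade the silicon, is single on both sides.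

Now, what do the reacting atoms carry? Si9 bears three methyl groups, and its fourth bond goes to the ring. In the reactant C8 holds one hydrogen beside the silicon, while C3 holds one hydrogen alone. In the product these two roles are swapped: C3 holds the hydrogen and the silicon, and C8 holds one hydrogen alone. C6 and C2 each carry one hydrogen throughout.

And the acetyl group? It stands on C1, the one ring carbon with no hydrogen, and C1 is bonded to both C6 and C2. That places the acetyl group two ring bonds from C8 and two ring bonds from C3, so the carbon that gives up the silicon and the carbon that receives it stand alike towards that group.

What do you see if you drop the labels? You get `CC(=O)C1=C[C@H]([Si](C)(C)C)C=C1` on one side and `CC(=O)C1=C[C@@H]([Si](C)(C)C)C=C1` on the other. These two differ only in the handedness mark at the carbon that carries the silicon.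

Counted from the minimum at the reactant end of the path, the energies are electronic, at B3LYP-D3(BJ)/def2-SVP in the gas phase; how far a bond has come is measured by the share made of its change in Wiberg bond order from end to end of the path.

This step's barrier is 14.6 kcal/mol and its reaction energy +0.6 kcal/mol.

At the saddle point Si9-C3 measures 2.22 Å (bond order 0.36) and Si9-C8 measures 2.22 Å (bond order 0.37).

On the mean the two forming and breaking bonds have come 50% of their way at the saddle point; the 218 steps of its class computed alike show a median of 51%, eight of ten between 49% and 54%: this step lies at the lower edge of that span, within a point of its end.

Cut in two at their median reaction energy, +1.8 kcal/mol, these steps part so: the half with the lower reaction energies has its saddle points at a median of 50%, the other half at 52%: in this class the bonds have come less far at the saddle points of the steps with the lower reaction energies; this step is of the half with the lower reaction energies.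

Over 154 classes computed alike the classes' saddle points lie at a median of 26% in the most downhill third of the classes, by their median reaction energies (-108.0 kcal/mol to -35.0 kcal/mol), of 39% in the middle third and of 51% in the third at the uphill end (-10.0 kcal/mol to +38.3 kcal/mol); this step's class, at +1.8 kcal/mol, stands in the last third; for related steps textbooks know this direction, the more downhill the earlier the saddle point, as the Hammond postulate.

A next step of this step's class has 3 points to allow for around the class's median: eight of ten or more of its steps keep within that; less far the lower that next step's reaction energy.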